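Which groups sit on or next to the reacting atoms in `COC(=O)[C:5]1=[C:6](C)[C@@H:10]2[CH:2]=[CH:1][C@H:11]1[CH2:4][CH2:3]2>>COC(=O)[c:5]1[c:6](C)[cH:10][cH:2][cH:1][cH:11]1.[CH2:4]=[CH2:3]`? The reacting atoms are C10, C11, C3 and C4. The ester group stands on C5, which is bonded to C11, and the methyl group stands on C6, which is bonded to C10.

As drawn, from left to right, this step is a retro-Diels-Alder loss of an alkene from a bicyclooctadiene to an arene.

What is the molecule on the left? C10 and C11 each carry one hydrogen, and three two-carbon bridges join them. C5 and C6 make up one bridge, with a double bond between them. C1 and C2 make up another, also joined by a double bond. C3 and C4, two methylene groups joined by a single bond, make up the third.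

What stands on the right? There are two molecules. One is the arene `COC(=O)[c:5]1[cH:11][cH:1][cH:2][cH:10][c:6]1C`, whose benzene ring holds C5, C6, C10, C2, C1 and C11. The other is ethene, `[CH2:4]=[CH2:3]`, made of C3 and C4.

Which bonds are gone, and which are new? C10-C3 and C11-C4 break. No pair of atoms is newly bonded on the product side. C4-C3 rises to a double bond. C10-C6, C10-C2, C5-C11 and C11-C1 are single on the left and gain double-bond character in the benzene ring. C6-C5 and C1-C2 are double on the left and ring bonds of the benzene on the right.

One set of geometries, optimised at B3LYP-D3(BJ)/def2-SVP, serves both levels; reaction energies are differences between the separate, relaxed molecules of the two sides; the comparison is of electronic energies in the gas phase. For this step the calculation gives a reaction energy of -5.8 kcal/mol at B3LYP/def2-SVP and of 1.4 kcal/mol at B3LYP-D3(BJ)/def2-SVP, a shift of +7.2 kcal/mol; the reaction energy's sign turns between the two levels. Among the 149 steps counted for this class, the same change of level shifts the reaction energy by +8.0 kcal/mol in the median, by +7.2 kcal/mol to +9.4 kcal/mol in eight of ten; this step is among those counted and lies at the lower end of that span. As to a further step of the class, the estimate of the reaction energy at B3LYP-D3(BJ)/def2-SVP is the value at B3LYP/def2-SVP plus 8.0 kcal/mol; the margin is 1.4 kcal/mol, that span's farthest reach from its median; what the margin covers is the shift's spread among the counted steps, not the error of either level. This step by the rule: -5.8 kcal/mol plus 8.0 kcal/mol comes to 2.2 kcal/mol; the value computed at B3LYP-D3(BJ)/def2-SVP is 1.4 kcal/mol; 0.8 kcal/mol apart, inside the margin.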